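`[CH:9]#[N+:5][NH-:7].C[C:8](C)=[CH:3]C(=O)C(F)(F)F`

Can you walk me through what happens when these two molecules join up?

Gladly, and we start with the ring of atoms in which the bonds change. Five atoms make up that ring: C9, N5 and N7 come from one molecule, C8 and C3 from the other. Here is the reaction as drawn: `[CH:9]#[N+:5][NH-:7].C[C:8](C)=[CH:3]C(=O)C(F)(F)F>>C[C:8]1(C)[CH:9]=[N:5][NH:7][C@@H:3]1C(=O)C(F)(F)F`. As drawn, from left to right, this step is a 1,3-dipolar cycloaddition of a nitrile imine to an alkene.

Let us read the left-hand side slowly. Take `[CH:9]#[N+:5][NH-:7]`. C9 carries one hydrogen and is joined to N5 by a triple bond. N5 bears a formal positive charge. N7 carries one hydrogen and a formal negative charge, and it is joined to N5 by a single bond. So these three atoms form an open chain, with C9 and N7 as its two ends.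

Now take `C[C:8](C)=[CH:3]C(=O)C(F)(F)F`. C8 carries two methyl groups and is joined to C3 by a double bond. C3 carries one hydrogen and a carbonyl group, and the carbon of that carbonyl group bears a trifluoromethyl group.

On the right-hand side, C9 is bonded to C8 and N7 is bonded to C3, so the chain and the double bond have closed into a ring. Two bonds form: C9-C8 and N7-C3. C8-C3 drops to a single bond. C9-N5 is drawn triple on the left and double on the right. The formal charges on N5 and N7 are gone from the drawing. The two methyl groups stay on C8, and the carbonyl group stays on C3.

We need two conventions for the numbers. The level is B3LYP-D3(BJ)/def2-SVP in the gas phase, the energies are given in electronic energy and a barrier is counted from the complex of the two partners, unless something else is named. Charges are IAO charges and bond orders are Wiberg bond orders in the IAO basis.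

Keep your eye on the two pairs that must join, C9 with C8 and N7 with C3: the point at 24% of the stretch of the path in which the bonds change has an electronic energy at B3LYP-D3(BJ)/def2-SVP in the gas phase of 7.7 kcal/mol above the complex of the two partners, with 2.21 Å for C9-C8 (bond order 0.28), 2.65 Å for N7-C3 (0.12).

Where does the transition state lie? The transition state is reached at 28% of the stretch of the path in which the bonds change. How high is the climb to it? The calculation gives a barrier that comes to 7.8 kcal/mol in electronic energy above the complex of the two partners at B3LYP-D3(BJ)/def2-SVP in the gas phase. Beside it stands a barrier that comes to 10.2 kcal/mol in electronic energy above the complex of the two partners at ωB97M-V/def2-TZVP//B3LYP-D3(BJ)/def2-SVP in the gas phase.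

How far have the two forming bonds come there? Early or late is judged here by the bond orders: on average the two forming bonds have come 24% of their way at the transition state (early under 40%, late over 60%), which makes it early; the place on the way, in per cent of the stretch, is a second measure. Which of the two, C9-C8 or N7-C3, has come further there? C9-C8 is further along than N7-C3 at the transition state.

Do the two bonds change together or one after the other? Along the path N7-C3 lags behind C9-C8. C9-C8 has made half of its change by 36% of the stretch of the path in which the bonds change, and N7-C3 has made half of its change by 65% of that stretch. Along the path the bonds change in one stage.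

Now look again at C9-C8 and N7-C3: the point at 99% of the stretch of the path in which the bonds change has an electronic energy at B3LYP-D3(BJ)/def2-SVP in the gas phase of 33.1 kcal/mol below the complex of the two partners, with 1.53 Å for C9-C8 (bond order 0.96), 1.64 Å for N7-C3 (0.86). The path goes on beyond the point at 99% of that stretch: the energy there is still 11.3 kcal/mol above the minimum at the product end of the path. The step as a whole has a reaction energy of -44.4 kcal/mol in electronic energy between the minima at the two ends of the path at B3LYP-D3(BJ)/def2-SVP in the gas phase. For steps of this kind the more reliable ωB97M-V/def2-TZVP puts the reaction energy about 7 kcal/mol lower than B3LYP-D3(BJ)/def2-SVP does, which would make it about -51 kcal/mol for this step.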